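Notes to myself on one saddle point, read at several levels.

The step as drawn: `CO[c:1]1o[cH:9][cH:8][cH:4]1.CC(=O)OC[CH:2]=[O:3]>>CO[C@@:1]12O[C@@H:9]([CH:8]=[CH:4]1)[O:3][C@@H:2]2COC(C)=O`. On the left, C1 carries a methoxy group and is bonded to the ring oxygen. C9, the other ring carbon on that oxygen, carries a hydrogen. In the second molecule C2 is the aldehyde carbon, double-bonded to O3, and it carries a hydrogen and the acetoxymethyl group. Two bonds form, C1-C2 and C9-O3. The ring oxygen stays on C1 and C9. C4-C8 rises to a double bond. C1-C4 and C8-C9 each drop to a single bond, and C2-O3 drops to a single bond too. As drawn, from left to right, this step is a hetero-Diels-Alder reaction of a diene with a heterodienophile. At the saddle point, which is exo, the reacting atoms form a ring of six atoms.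

The saddle point and the minima on both sides were optimised at B3LYP-D3(BJ)/def2-SVP, and every other level is a single point on those geometries. How high is the barrier at each level? And how far does each value lie from the one at the geometry's own level?

Unless something else is named, an energy here is an electronic energy at B3LYP-D3(BJ)/def2-SVP in the gas phase and a barrier is counted from the separated molecules. The starting value is a 22.0 kcal/mol barrier at B3LYP-D3(BJ)/def2-SVP in the gas phase, in electronic energy, above the separated molecules. The first single point brings a 26.2 kcal/mol barrier at B3LYP-D3(BJ)/def2-TZVP//B3LYP-D3(BJ)/def2-SVP in the gas phase, in electronic energy, above the separated molecules. Next in my list stands a 24.2 kcal/mol barrier at M06-2X/6-311+G(d,p)//B3LYP-D3(BJ)/def2-SVP in the gas phase, in electronic energy, above the separated molecules. After that comes a 25.9 kcal/mol barrier at M06-2X/def2-TZVP//B3LYP-D3(BJ)/def2-SVP in the gas phase, in electronic energy, above the separated molecules. The list closes with a 22.0 kcal/mol barrier at PBE0-D3(BJ)/def2-TZVP//B3LYP-D3(BJ)/def2-SVP in the gas phase, in electronic energy, above the separated molecules.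

Now the two ends of the step, in the same order. The starting value here is a reaction energy of 0.6 kcal/mol at B3LYP-D3(BJ)/def2-SVP in the gas phase, in electronic energy, between the separate, relaxed molecules of the two sides. The first single point brings a reaction energy of 6.3 kcal/mol at B3LYP-D3(BJ)/def2-TZVP//B3LYP-D3(BJ)/def2-SVP in the gas phase, in electronic energy, between the separate, relaxed molecules of the two sides. Next stands a reaction energy of -2.5 kcal/mol at M06-2X/6-311+G(d,p)//B3LYP-D3(BJ)/def2-SVP in the gas phase, in electronic energy, between the separate, relaxed molecules of the two sides. After that comes a reaction energy of -0.4 kcal/mol at M06-2X/def2-TZVP//B3LYP-D3(BJ)/def2-SVP in the gas phase, in electronic energy, between the separate, relaxed molecules of the two sides. The list closes with a reaction energy of -2.1 kcal/mol at PBE0-D3(BJ)/def2-TZVP//B3LYP-D3(BJ)/def2-SVP in the gas phase, in electronic energy, between the separate, relaxed molecules of the two sides.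

Back to the barrier, and to the shift at each level, again in the same order. To begin with, going from B3LYP-D3(BJ)/def2-SVP to B3LYP-D3(BJ)/def2-TZVP//B3LYP-D3(BJ)/def2-SVP, in electronic energy in the gas phase, raises the barrier, counted from the separated molecules, by 4.2 kcal/mol. Next, going from B3LYP-D3(BJ)/def2-SVP to M06-2X/6-311+G(d,p)//B3LYP-D3(BJ)/def2-SVP, in electronic energy in the gas phase, raises the barrier, counted from the separated molecules, by 2.2 kcal/mol. Then, going from B3LYP-D3(BJ)/def2-SVP to M06-2X/def2-TZVP//B3LYP-D3(BJ)/def2-SVP, in electronic energy in the gas phase, raises the barrier, counted from the separated molecules, by 3.9 kcal/mol. Finally, going from B3LYP-D3(BJ)/def2-SVP to PBE0-D3(BJ)/def2-TZVP//B3LYP-D3(BJ)/def2-SVP, in electronic energy in the gas phase, moves the barrier, counted from the separated molecules, by 0.0 kcal/mol: the two values count as about the same.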